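A: The forecaster saw only these structures: `n1(ncnc1)C[C@@:2]([CH2:7]c1ccccc1Cl)(C1(Cl)CC1)[O:4][C:1](=[O:3])C>>[O:4]=[C:1]([OH:3])C.[C:2](/C1(Cl)CC1)(Cn1ncnc1)=[CH:7]/c1ccccc1Cl`. The forecaster pictured O3 reaching back to take H7 from C7, with O4-C2 breaking in one concerted act.

B: What is the step as drawn?

A: The drawing shows a loss of acetic acid from an acetate.

B: What should the charges do in that picture?

A: The forecaster reasoned that the bond to the leaving carboxylate would stretch well before hydrogen transfer, so C2 would gain cationic character and the acetate unit anionic character. The forecaster thought that tertiary C2 should ionize more easily than a primary or secondary centre.

B: What would count against that?

A: The forecaster argued that the chlorine on the cyclopropyl carbon would weaken that ring's help to a cationic centre. The methylene bearing the electron-poor triazole should also disfavour positive charge at C2.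

B: And what would help on the hydrogen side?

A: The forecaster judged that the ortho-chlorinated aryl ring would make benzylic H7 somewhat more acidic. The new double bond should also gain conjugation with that ring. Both features should offset some of the inductive penalty.

B: What should the gas phase and the ring of atoms contribute?

A: The forecaster reasoned that the gas phase would give the charge separation no stabilization. The forecaster thought that the cyclic transition state would freeze only a few rotations, so the free energy barrier should stay close to the enthalpic one.

B: Where should the hydrogen sit?

A: The forecaster pictured it in flight between C7 and O3. The acidic benzylic position and the fairly basic carbonyl oxygen should favour substantial transfer, while cationic character at C2 should keep it from being very late. The forecaster expected O3-H7 to be slightly longer than C7-H7.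

B: Now the calculation. What are its terms?

A: Energies and structures were taken from a neural network potential named OrbMol v2. The potential approximates ωB97M-V with def2-TZVPD. Every electronic energy carries a correction from a small network taught on similar steps at the potential's target DFT level. One convention applies throughout: the measure is gas-phase free energy (low modes after Grimme, 298 K, 1 atm), from the starting minimum.

B: How high is the step?

A: The calculation arrives at an activation barrier of 39.0 kcal/mol. The blind forecast of 38.0 kcal/mol for the barrier turned out 1.0 kcal/mol too low. The barrier belongs to one initial conformer.

B: And the two sides of the step?

A: Reactant and products are separated by a 3.5 kcal/mol reaction energy from start to end of the path, with the products still together as one complex.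

B: Turn to the bonds. What do the orders mean here?

A: GFN2-xTB supplied the Wiberg bond orders. Around the acetate carbon, the saddle point has C1-O3 with a bond order of 1.44 in the transition structure and C1-O4 with a bond order of 1.46.

B: And at the two carbons C2 and C7?

A: The same structure has O4-C2 with a bond order of 0.26 and C2-C7 with a bond order of 1.35. For the hydrogen it has C7-H7 with a bond order of 0.47 and O3-H7 with a bond order of 0.32.

B: What distances go with O4-C2?

A: The reactant has O4-C2 of length 1.46 Å at the reactant end, and the saddle point has O4-C2 of length 2.08 Å at the transition state.

B: And C7-H7?

A: The computed reactant has C7-H7 of length 1.09 Å in the path's first minimum, and the saddle point has a C7-H7 separation of 1.28 Å in the transition structure. The guess of 1.29 Å for C7-H7 was 0.01 Å too long.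

B: Lastly, O3-H7?

A: The product has O3-H7 measuring 0.98 Å in the path's last minimum, and the saddle point has an O3-H7 separation of 1.36 Å at the saddle. The guess of 1.32 Å for O3-H7 proved 0.04 Å too short. The correction enters the electronic energy only, and the thermal terms are the potential's own.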